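Two bonds have to be made in `Clc1cccc([C:4]#[N+:7][O-:9])c1.C[C:8]#[CH:1]>>C[c:8]1[o:9][n:7][c:4](-c2cccc(Cl)c2)[cH:1]1`: C4-C1 and O9-C8. Nothing is drawn as breaking outright. The carbon C4 carries the chlorinated benzene ring and is joined to N7, which is joined to O9. On the other molecule, C8 carries the methyl group and its partner C1 carries a hydrogen. C4-N7 and C1-C8 are drawn as triple bonds on the left and stand as ring bonds on the right. N7-O9 is drawn on both sides. Closing the two new bonds gives a product ring of five atoms: C4, N7, O9, C8 and C1.

As drawn, from left to right, this step is a 1,3-dipolar cycloaddition of a nitrile oxide to an alkyne.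

The saddle point, where the reacting atoms form a ring of five atoms, and the minima on both sides were optimised at B3LYP-D3(BJ)/def2-SVP. Every other level here is a single point on those structures. How high is the barrier at each level? How far does the number differ from the one at the geometry's own level, and in which direction?

The level is B3LYP-D3(BJ)/def2-SVP in the gas phase, the energies are given in electronic energy and a barrier is counted from the separated molecules, unless something else is named.

The shifts come before the barriers, each counted from the geometry's own level. The opening comparison keeps the basis set of that level: going from B3LYP-D3(BJ)/def2-SVP to B3LYP/def2-SVP//B3LYP-D3(BJ)/def2-SVP, in electronic energy in the gas phase, raises the barrier, counted from the separated molecules, by 5.4 kcal/mol. Next stands a level that differs in both functional and basis set: going from B3LYP-D3(BJ)/def2-SVP to M06-2X/6-311+G(d,p)//B3LYP-D3(BJ)/def2-SVP, in electronic energy in the gas phase, raises the barrier, counted from the separated molecules, by 5.4 kcal/mol. The level after it uses the basis set of the geometry's own level again: going from B3LYP-D3(BJ)/def2-SVP to PBE0-D3(BJ)/def2-SVP//B3LYP-D3(BJ)/def2-SVP, in electronic energy in the gas phase, moves the barrier, counted from the separated molecules, by 0.3 kcal/mol: the two values count as about the same. The final level also differs in both parts of its name: going from B3LYP-D3(BJ)/def2-SVP to ωB97M-V/def2-TZVP//B3LYP-D3(BJ)/def2-SVP, in electronic energy in the gas phase, raises the barrier, counted from the separated molecules, by 4.2 kcal/mol.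

What, then, are the barriers themselves on the way to the ring? In the same order of levels, keeping the structures of the saddle point and of the minima on both sides as B3LYP-D3(BJ)/def2-SVP gave them, the barrier in electronic energy above the separated molecules in the gas phase is 10.4 kcal/mol at B3LYP-D3(BJ)/def2-SVP, 15.8 kcal/mol at B3LYP/def2-SVP, 15.8 kcal/mol at M06-2X/6-311+G(d,p), 10.7 kcal/mol at PBE0-D3(BJ)/def2-SVP and 14.6 kcal/mol at ωB97M-V/def2-TZVP.

One question remains for this step: what energy separates the two starting molecules from the relaxed product `Cc1cc(-c2cccc(Cl)c2)no1`? The calculation assigns the step a -82.4 kcal/mol reaction energy at B3LYP-D3(BJ)/def2-SVP in the gas phase, in electronic energy, between the separate, relaxed molecules of the two sides. Next come a -76.9 kcal/mol reaction energy at B3LYP/def2-SVP//B3LYP-D3(BJ)/def2-SVP in the gas phase, in electronic energy, between the separate, relaxed molecules of the two sides and a -82.6 kcal/mol reaction energy at M06-2X/6-311+G(d,p)//B3LYP-D3(BJ)/def2-SVP in the gas phase, in electronic energy, between the separate, relaxed molecules of the two sides. The remaining two levels give a -90.2 kcal/mol reaction energy at PBE0-D3(BJ)/def2-SVP//B3LYP-D3(BJ)/def2-SVP in the gas phase, in electronic energy, between the separate, relaxed molecules of the two sides and a -86.1 kcal/mol reaction energy at ωB97M-V/def2-TZVP//B3LYP-D3(BJ)/def2-SVP in the gas phase, in electronic energy, between the separate, relaxed molecules of the two sides.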